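`C=[C:1]([O:8]O)[C:6](=C)[C:4](C)=O`

As drawn, C1 carries a methylene end and the hydroperoxy group through O8, and its neighbour C6 carries another methylene end and the acetyl group, whose carbonyl carbon is C4. The reaction: `C=[C:1]([O:8]O)[C:6](=C)[C:4](C)=O>>C[C:4](=O)[O:8]O.C=[C:1]=[C:6]=C`. The class of this step gathers steps that start from one molecule, drawn from two public data sets and recomputed alike, in each of which, as here, a carbon-oxygen bond forms, a carbon-carbon bond breaks, a carbon-oxygen bond breaks and a carbon-carbon single bond becomes a double bond. The sorting looks at the changing bonds and at which of them share an atom, at nothing beyond in the molecule; the members hold up to 10 non-hydrogen atoms. The reactant is a neutral open-chain diene, with its two carbon-carbon double bonds joined through C1-C6, and neither C1 nor C6 bears a hydrogen. Besides its bond to C6, C4 has a methyl group and the carbonyl oxygen. Besides its bond to C1, O8 has the outer hydroxy oxygen of the hydroperoxy group. One molecule goes in and two come out. C4-O8 forms, C4-C6 breaks and C1-O8 breaks. At the saddle point, C1, O8, C4 and C6 form a ring of four atoms. C1-C6 rises to a double bond. New in the products: C4 now bears the peroxy oxygen O8 in place of C6, which makes peracetic acid, and C1 and C6 are the two inner carbons of butatriene, a chain of four carbons with three consecutive double bonds. Counted from the minimum at the reactant end of the path: electronic energies, gas phase, geometries from B3LYP-D3(BJ)/def2-SVP throughout. At B3LYP-D3(BJ)/def2-SVP this step's barrier is 76.1 kcal/mol, at ωB97M-V/def2-TZVP 78.7 kcal/mol: a move by +2.6 kcal/mol. That move has a median of +3.6 kcal/mol in its class (343 steps computed alike) and runs from +0.9 kcal/mol to +6.6 kcal/mol in eight of ten: this step lies inside that span. The barrier at ωB97M-V/def2-TZVP of a next step computed alike is estimated by its barrier at B3LYP-D3(BJ)/def2-SVP with the class's median added, give or take 3.0 kcal/mol: in the class itself that held for eight of ten or more of the steps. Taken as it is, this step's barrier at B3LYP-D3(BJ)/def2-SVP misses the one at ωB97M-V/def2-TZVP by 2.6 kcal/mol; once the median is added the distance is 1.0 kcal/mol (the sum: 79.7 kcal/mol): within the allowance. The 343 steps counted include this step.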